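`O=[C:1]=[CH:9]F.COCC[CH:6]=[O:5]`

Two bonds have to be made, C9-C6 and C1-O5. In the same step, C9-C1 drops to a single bond and C6-O5 drops to a single bond. The ketene `O=[C:1]=[CH:9]F` brings C1 and C9, and the aldehyde `COCC[CH:6]=[O:5]` brings C6 and O5. The lactone `COCC[C@H]1OC(=O)[C@@H]1F` has a four-membered ring, with the fluorine on one ring carbon and the methoxyethyl chain on the neighbouring one.

This step passes through a saddle point, and the height of that point can be quoted as several different numbers, each of them correct. From which minimum is the climb counted: from the two molecules apart, or from the complex they form? And what becomes of the number when the same geometries are taken to other levels of theory?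

To fix a reference, the level is ωB97M-V/def2-TZVP//B3LYP-D3(BJ)/def2-SVP in the gas phase and the energies are given in electronic energy, unless something else is named; a barrier is counted from the separated molecules. On that footing the calculation finds a 9.8 kcal/mol barrier in electronic energy above the separated molecules at ωB97M-V/def2-TZVP//B3LYP-D3(BJ)/def2-SVP in the gas phase. The same saddle point also carries a 15.9 kcal/mol barrier in electronic energy above the complex of the two partners at ωB97M-V/def2-TZVP//B3LYP-D3(BJ)/def2-SVP in the gas phase.

The distance between the two zeros can also be read at the level used for the geometries. Counted from the complex of the two partners the barrier in electronic energy at B3LYP-D3(BJ)/def2-SVP in the gas phase is 8.8 kcal/mol higher than counted from the separated molecules. Keep basis-set superposition in mind: with a double-zeta basis, partners that sit close use each other's basis functions, so the complex and the saddle point both come out a few kcal/mol too low relative to the separated molecules.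

Next comes the level of theory, with the structures held fixed. Side by side, the barrier in electronic energy above the separated molecules in the gas phase, always with the saddle point and the minima on both sides as optimised at B3LYP-D3(BJ)/def2-SVP, comes to 4.6 kcal/mol at B3LYP-D3(BJ)/def2-SVP, 11.0 kcal/mol at M06-2X/def2-TZVP, 5.2 kcal/mol at PBE0-D3(BJ)/def2-TZVP, 11.3 kcal/mol at ωB97X-D/def2-TZVP and 9.8 kcal/mol at ωB97M-V/def2-TZVP. Each shift starts from the geometry's own level. Going from B3LYP-D3(BJ)/def2-SVP to M06-2X/def2-TZVP//B3LYP-D3(BJ)/def2-SVP, in electronic energy in the gas phase, raises the barrier, counted from the separated molecules, by 6.3 kcal/mol. In the same comparison, going from B3LYP-D3(BJ)/def2-SVP to PBE0-D3(BJ)/def2-TZVP//B3LYP-D3(BJ)/def2-SVP, in electronic energy in the gas phase, moves the barrier, counted from the separated molecules, by 0.5 kcal/mol, which counts as about the same. Finally, going from B3LYP-D3(BJ)/def2-SVP to ωB97X-D/def2-TZVP//B3LYP-D3(BJ)/def2-SVP, in electronic energy in the gas phase, raises the barrier, counted from the separated molecules, by 6.7 kcal/mol.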